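The case is this urea: `c1(c(sc(n1)NC(N[C@@H]1[CH2:6][N:2]([C:3](=[O:7])[O:4][C:5](C)(C)C)[CH2:1][C@@H]1CN1C[C@H](Cc2ccc(F)cc2)CCC1)=O)C(=O)C)C`. Reading from the acetyl end, a thiazole ring bears that acetyl group and a methyl group, and its carbon between sulfur and nitrogen carries the urea link. The far urea nitrogen attaches to a pyrrolidine ring, whose neighbouring ring carbon holds a methylene group leading to a piperidine nitrogen, and that piperidine carries a fluorobenzyl group. The pyrrolidine nitrogen N2 lies between C1 and C6 and is bonded to the carbonyl carbon C3. The moving part is C3-N2. The motion is a rotation about the carbon-nitrogen bond of a carbamate. Around it, C3 holds O7 and O4, with O4 leading to C5 of a tertiary butyl group. Behind both geometries and energies stands the neural network potential OrbMol v2.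

A blind forecast came first; it saw the kind of step, the drawing and a short note on the start, and no number. The forecaster reasoned that the lone pair of N2 donated into the carbonyl, which gave C3-N2 partial double character and held N2 nearly planar. Rotation had to break that overlap, and at the saddle point the ring plane was taken to stand roughly perpendicular to the carbamate plane, with N2 pyramidalized and its lone pair lying in that plane. With the donation lost, the bond was expected to stretch to an ordinary single bond between carbon and a pyramidal nitrogen, while C3-O7 tightened a little and O4 donated more strongly into C3, making up part of the loss. The barrier was placed beneath that of amides, because the second oxygen already competed for the carbonyl, and the ring, with its small angle at nitrogen, was judged to crowd the tertiary butyl group too little for steric relief to matter much. C1 and C6 differed only through distant ring substituents, so start and end were expected to be almost equal in energy. The urea and the piperidine sat away from the moving part, and a hydrogen bond from a urea nitrogen hydrogen to O7, if present at the start, was assumed to add little.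

The measure is gas-phase electronic energy, from the starting minimum. The carbamate turns by way of a saddle point 12.9 kcal/mol above the start. The path was traced from one starting conformer. The guess for the barrier, 15.5 kcal/mol, ended up 2.6 kcal/mol too high. End minus start is -0.8 kcal/mol, too little to call one the lower. C6 and C1 trade places: C6 is on the side of O7 at the start, C1 at the end. At the start C3-N2 is 1.36 Å, at the transition state 1.43 Å, at the end 1.36 Å. The guess for the axis at the saddle point, 1.44 Å, proved 0.01 Å too long. What becomes of the nitrogen? At the transition state the total of the bond angles around N2 comes to about 330°; it is 360° at the start and 357° at the end. C3-O4 stands at 1.33 Å at the saddle point, against 1.35 Å at the start and 1.34 Å at the end. OrbMol v2 imitates ωB97M-V in def2-TZVPD. Torsions trace the turn. At the start the torsion angle O7-C3-N2-C6 is about 5°, at the saddle point 61°, at the end about 170°. At the transition state the dihedral angle O7-C3-N2-C1 comes to -60°; it is about 180° at the start and about 10° at the end. At the saddle point C6 and C1 straddle the carbonyl plane and lean toward O7. The tilt about C3-O4, counted from flat, is about 0° at all three points. Only one of the two ways over the top was followed.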